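`CC(C)(C)O[C@@H:3]1[C:5](C)=[CH:8][O:7]1`

Four bonds to keep track of in this one step: O7-C3 breaks, O7-C8 rises to a double bond, C5-C3 rises to a double bond, and C8-C5 drops to a single bond.

The reactant is `CC1=CO[C@@H]1OC(C)(C)C`, with labels `CC(C)(C)O[C@@H:3]1[C:5](C)=[CH:8][O:7]1`. Its ring has four atoms: going round, C3, C5, C8 and O7, and O7 closes back onto C3. So the ring holds three carbons and one oxygen, and its one double bond lies between C5 and C8. C3 is the saturated ring carbon. It carries one hydrogen and the tert-butoxy group, attached through that group's oxygen, so C3 has two oxygens on it: O7 of the ring and the ether oxygen. C3 is also the one stereocentre of the molecule. C5 carries the methyl group and has no hydrogen. C8 carries one hydrogen and is bonded to O7.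

The product is `C/C(C=O)=C\OC(C)(C)C`, with labels `CC(C)(C)O/[CH:3]=[C:5](\C)[CH:8]=[O:7]`. It is an open chain with no ring. O7 is now the carbonyl oxygen of an aldehyde, and C8, still with its hydrogen, is the aldehyde carbon. C8 hangs on C5, and C5 keeps the methyl group. C3 keeps its hydrogen and the tert-butoxy group and is now an alkene carbon, so the molecule is an enol ether at one end and an aldehyde at the other. The stereocentre at C3 is gone; the stereochemistry of the product lies in the alkene between C3 and C5. As drawn, the tert-butoxy group and the methyl group stand cis across that alkene, which puts the tert-butoxy group and the aldehyde carbon trans. Neither group takes part in the four bond changes: each stays on the atom it started on.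

As drawn, this reaction is a four-electron ring opening of a 2H-oxete; a card of that class is counted over 54 such reactions that we have computed ourselves, each with a path that joins its two ends; all of them are computed here along the path that forms the new stereogenic double bond in the (E) form, start from a 2H-oxete with two groups, one of them a methyl group, and have 10 to 16 non-hydrogen atoms in all. A barrier counts from the minimum at the reactant end of the path; all energies are electronic, at ωB97M-V/def2-TZVP//B3LYP-D3(BJ)/def2-SVP in the gas phase. From 18.9 kcal/mol to 26.8 kcal/mol run the middle eight tenths of the card's barriers; the median of all is 24.9 kcal/mol. Tried on its own members, each left out in turn, the median of the others misses the calculated barrier by 2.8 kcal/mol on the mean; 56% of these estimates lie within two kcal/mol. This reaction's own estimate, made without it, is 24.9 kcal/mol. Its calculated barrier is 14.2 kcal/mol. That lies under the lower end of the span of the card's middle eight tenths. The estimate is 10.7 kcal/mol too high; this miss is larger than the card's mean error, 2.8 kcal/mol. At the saddle point, O7-C3 measures 1.96 Å to 2.07 Å in eight of ten of the card's reactions, 1.98 Å by the card's estimate and 1.98 Å in the calculation. Judged by how far the bond changes have come, the transition state is central.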